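`[CH:4]#[N+:7][S-:3].c1csc([CH:6]=[O:2])c1`

On the left, C6 of the aldehyde `c1csc([CH:6]=[O:2])c1` carries one hydrogen and a thiophene ring, attached through the ring carbon next to the ring sulfur, and is double-bonded to O2. C4 of the nitrile sulfide `[CH:4]#[N+:7][S-:3]` carries one hydrogen and is triple-bonded to N7, which bears a formal positive charge and is joined to S3, which bears a formal negative charge. The full step is `[CH:4]#[N+:7][S-:3].c1csc([CH:6]=[O:2])c1>>c1csc([C@H:6]2[S:3][N:7]=[CH:4][O:2]2)c1`. As drawn, from left to right, this step is a 1,3-dipolar cycloaddition of a nitrile sulfide to a carbonyl group. The product `c1csc([C@H:6]2[S:3][N:7]=[CH:4][O:2]2)c1` is a five-membered ring in which O2 links C4 to C6 and S3 links C6 to N7. Two bonds form: C4-O2 joins the carbon of the nitrile sulfide to the carbonyl oxygen, and S3-C6 joins the terminal sulfur to the carbonyl carbon. O2-C6 drops to a single bond, and C4-N7, triple on the left, is a double bond in the product. N7 and S3 carry no formal charge on the product side. C6 has four different substituents in the product, namely hydrogen, the thiophene ring, O2 and S3, and is drawn with one defined configuration. C4 has hydrogen, O2 and N7 as its neighbours.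
A reaction energy is the difference between the separate, relaxed molecules of the two sides; all energies are electronic energies in the gas phase; the geometries come from B3LYP-D3(BJ)/def2-SVP and stay the same at both levels. At B3LYP/def2-SVP this step's reaction energy is -23.8 kcal/mol; at B3LYP-D3(BJ)/def2-SVP it is -29.9 kcal/mol, a shift of -6.1 kcal/mol. In this class, with 63 steps counted, the median shift is -7.3 kcal/mol, with eight of ten between -9.4 kcal/mol and -5.6 kcal/mol; among those counted, this step lies inside that span. For a further step of this class, the reaction energy at B3LYP-D3(BJ)/def2-SVP is estimated as the one at B3LYP/def2-SVP less 7.3 kcal/mol; the margin is 2.1 kcal/mol (how far the span above reaches from its median); that margin is on the change of level alone. For this step the rule yields -23.8 kcal/mol less 7.3 kcal/mol, that is -31.1 kcal/mol; the calculation at B3LYP-D3(BJ)/def2-SVP has -29.9 kcal/mol, 1.2 kcal/mol away, inside the margin. This step's reaction energy is better taken from ωB97M-V/def2-TZVP, which on the same geometries gives -37.7 kcal/mol.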